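Bonds to make and break in `CCC/[N:1]=[CH:2]/[CH:4]=[CH:7]\[O:3][C:6](C)=O>>CCC[N:1](/[CH:2]=[CH:4]\[CH:7]=[O:3])[C:6](C)=O`: N1-C6 has to be made, O3-C6 has to be broken. The step drawn here, read from left to right, is a 1,5-shift of an acyl group from oxygen to nitrogen.

The reactant `CCC/[N:1]=[CH:2]/[CH:4]=[CH:7]\[O:3][C:6](C)=O` is one open chain: N1, C2, C4, C7, O3 in a row, with C6 hanging off the O3 end. N1 carries the propyl group and has a double bond to C2. C2 and C4 are joined by a single bond, C4 and C7 by a double bond, and C7 is singly bonded to O3. C2, C4 and C7 each bear one hydrogen and nothing else beyond the chain. O3 is the ester oxygen: it links C7 to C6, and C6 is the carbonyl carbon of the acetyl group, with its own oxygen and its methyl group. That carbonyl oxygen and the methyl group stay on C6 through the step. As drawn, C2 and O3 stand cis across the C4-C7 double bond, and the propyl group and C4 stand trans across the N1-C2 double bond.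

Four further bonds change order along the chain. N1-C2 drops to a single bond and C4-C7 drops to a single bond. C2-C4 rises to a double bond and C7-O3 rises to a double bond.

The product `CCC[N:1](/[CH:2]=[CH:4]\[CH:7]=[O:3])[C:6](C)=O` is an amide: the new N1-C6 bond puts the acetyl group on N1, which now bears three carbons, those of the propyl group, C2 and C6. O3 is now an aldehyde oxygen on C7, bearing nothing else. The new C2-C4 double bond is drawn cis, with N1 and C7 on the same side.

Both barriers are electronic energies in the gas phase, counted from the reactant at its lowest located minimum, on geometries from B3LYP-D3(BJ)/def2-SVP. The barrier of this step: 14.7 kcal/mol at M06-2X/def2-TZVP; 14.0 kcal/mol at ωB97M-V/def2-TZVP; the move, -0.7 kcal/mol. Of its class 106 steps are computed alike: for them that move has a median of -0.8 kcal/mol, and eight of ten lie between -1.8 kcal/mol and -0.5 kcal/mol: this step lies inside that span. In eight of ten or more of these steps the class's median, added to the barrier at M06-2X/def2-TZVP, gave the barrier at ωB97M-V/def2-TZVP to within 1.0 kcal/mol: on a next step of the class computed alike allow for that much. For this step too the sum came within the allowance: 13.9 kcal/mol, 0.1 kcal/mol from its barrier at ωB97M-V/def2-TZVP; without the median added the miss is 0.7 kcal/mol; this step is one of the 106 steps counted.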